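For the step `c1cc2[nH]ccc2cc1N[CH2:8][C@@H:6](CN1[C@@H](C[C@@H]2CCCC[C@@H]2C1)C(=O)NC(C)(C)C)[O:7][C:3](=[O:5])C>>[C:3](=[O:7])([OH:5])C.c12c(ccc(c2)N/[CH:8]=[CH:6]\CN2[C@H](C(=O)NC(C)(C)C)C[C@@H]3CCCC[C@@H]3C2)[nH]cc1`, how high does the barrier lie, and how long are C8-H8 and O5-H8 at the saddle point?

The forecaster saw the structures and the bonds that change, and it saw no number from the calculation. The reaction is a loss of acetic acid from an acetate. In the reactant the acetate sits on C6: O7 joins C6 to C3, and O5 is the carbonyl oxygen on C3. C8 neighbours C6, carries H8 and bears an aryl amino group, while a methylene group links C6 to the ring nitrogen. Between reactant and products O5-H8 forms, O7-C6 breaks and C8-H8 breaks; C3-O5 becomes single, C3-O7 becomes a double bond and C6-C8 becomes a double bond.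

The forecaster pictured one concerted elimination in which the ester group should act as its own internal base. It reasoned that O5 should take H8 from C8 in the same move that should break O7-C6. The forecaster reasoned that no external base or ionic stabilisation would be available, so the transition state should pay for a strongly polarised, stretched carbon-oxygen bond. It expected negative charge on the acetate part and positive charge on C6. The forecaster reasoned from simple primary acetates. It argued that a secondary centre at C6 should lower their barrier, since it should support the positive charge better. It argued that the amine nitrogen and the anilino nitrogen on C8 should withdraw inductively and offset part of that gain. The forecaster expected the lone pair of the anilino nitrogen to help somewhat, because it could conjugate with the developing double bond. That lone pair should also stabilise positive charge spreading onto C8.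

For the geometry, the forecaster judged that carbon-oxygen cleavage should run ahead of the hydrogen transfer. It expected H8 to be roughly central between C8 and O5, with the carbon-hydrogen bond considerably stretched. The proton should be transferred fairly far, but C8 should demand no very late transfer.

A neural network potential named OrbMol v2 produced both geometries and energies. The potential was fitted to ωB97M-V in def2-TZVPD. A small network trained on related steps at the potential's target DFT level corrected the electronic energies. Barriers start from the starting minimum, in gas-phase electronic energy. For the climb to the transition state, the computation returns a barrier that comes to 50.4 kcal/mol. The blind forecast of 45.0 kcal/mol for the barrier lies 5.4 kcal/mol under the calculated value. The step carries a reaction energy that comes to 0.3 kcal/mol, between the path's two minima, the products staying together as one complex. One initial conformer underlies the barrier.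

Now the bonds at the saddle point. The Wiberg bond orders are those of GFN2-xTB. On the acetate side, the transition state has a bond order of 0.25 for O7-C6 at the transition state, a bond order of 1.43 for C3-O5 and a bond order of 1.48 for C3-O7. Between the two carbons stands a bond order of 1.35 for C6-C8. For the carbon-oxygen bond at C6, the optimised structures have O7-C6 of length 1.44 Å at the start of the path and O7-C6 measuring 2.08 Å in the transition structure.

H8 on the carbon side comes next, with a bond order of 0.50 for C8-H8. In length, the computation gives C8-H8 at 1.09 Å in the path's first minimum and C8-H8 measuring 1.27 Å at the saddle point. The guess of 1.31 Å for C8-H8 is 0.04 Å longer than the calculated value. On the oxygen side stands a bond order of 0.29 for O5-H8. The new bond of the acid shows O5-H8 of length 0.98 Å at the product end and O5-H8 measuring 1.40 Å at the saddle. The forecast of 1.32 Å for O5-H8 is 0.08 Å shorter than the calculated value. Zero-point energy is not part of the electronic energies, and a hydrogen moves in this step.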